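At first sight of the structures the forecaster thought that neither molecule had a strong electronic bias. The drawing in question is `C[C:8]1=[N+:3]([O-:1])CCC1.C/[CH:9]=[CH:5]/C>>C[C@@:8]12CCC[N:3]1[O:1][C@H:5](C)[C@H:9]2C`. The step drawn here, read from left to right, is a 1,3-dipolar cycloaddition of a nitrone to an alkene. Partner A is `C[C:8]1=[N+:3]([O-:1])CCC1`, which bears O1, N3 and C8, and partner B is `C/[CH:9]=[CH:5]/C`, which bears C5 and C9.

C8 carries a methyl group and sits in a five-membered ring with N3, while C5 and C9 each carry a methyl group and a hydrogen. In the drawing C8-C9 and O1-C5 form, and a new ring closes through O1, N3, C8, C9 and C5. C8-N3 drops to a single bond, and C9-C5 drops to a single bond.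

The forecaster reasoned that the frontier orbital interactions would be weak. A methyl group on the nitrone carbon and two methyl groups on the alkene should push the barrier above that of additions to terminal or electron-poor alkenes. The quaternary centre built at C8 was thought to add to the cost. For the geometry, the forecaster reasoned that C8 had the larger orbital coefficient, and it expected C8-C9 to be shorter than O1-C5 at the transition state. The forecaster thought that the methyl groups on C8 and C9 would lengthen C8-C9 a little. The forecaster pictured substantial bond formation at the saddle point, and it concluded that the transition state would be central.

The calculation can now speak to each of these items, beginning with the nature of the path. Here the path runs in one stage, and the saddle point on it has a single imaginary frequency of 426i cm-1.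

The carbon-carbon contact in the optimised structure comes out with C8-C9 at 2.20 Å at the transition state, and the forecast of 2.20 Å for C8-C9 turned out exactly right, which counts as a hit. Across the oxygen side of the ring the same structure has O1-C5 at 2.07 Å. The forecast of 2.40 Å for O1-C5 turned out 0.33 Å too long. The guess that C8-C9 would be shorter than O1-C5 does not hold. The closed ring then has C8-C9 at 1.56 Å at the product end of the path and O1-C5 at 1.41 Å.

The next question concerns electron density in these contacts. By bond order is meant the Wiberg bond order in the IAO basis, by charge the IAO charge, at B3LYP-D3(BJ)/def2-SVP. In these terms the saddle point carries a bond order of 0.39 for C8-C9 at the transition state and a bond order of 0.37 for O1-C5. Elsewhere in the reacting ring stand a bond order of 1.28 for C8-N3, a bond order of 1.46 for C9-C5 and a bond order of 1.20 for N3-O1. C8-C9 and O1-C5 are about equally far along at the transition state, with a synchronicity of 0.98 at the transition state. In the imaginary mode, C8-C9 makes up 56% of the stretching of the two forming bonds in the imaginary mode. Progress along the path can be read from the forming bonds: the two forming bonds have made 40% of their change in bond order on average at the transition state. The blind forecast that the transition state would be central does not hold: the saddle point is early.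

The energies come last. Energies are given in electronic energy at M06-2X/def2-TZVP//B3LYP-D3(BJ)/def2-SVP in the gas phase and a barrier is counted from the complex of the two partners, unless something else is named. Splitting the climb into the cost of deforming each partner and the attraction between them gives one balance: the 19.3 kcal/mol of electronic energy to distort partner A, the 15.0 kcal/mol of electronic energy to distort partner B and the electronic interaction energy of -19.7 kcal/mol between them add up to the barrier of 14.6 kcal/mol in electronic energy above the separated molecules at B3LYP-D3(BJ)/def2-SVP in the gas phase. For the step as a whole the calculation has a reaction energy of -22.2 kcal/mol in electronic energy between the minima at the two ends of the path at M06-2X/def2-TZVP//B3LYP-D3(BJ)/def2-SVP in the gas phase. One further functional gives a barrier of 24.4 kcal/mol in electronic energy above the complex of the two partners at PBE0-D3(BJ)/def2-TZVP//B3LYP-D3(BJ)/def2-SVP in the gas phase. Another gives a barrier of 28.6 kcal/mol in electronic energy above the complex of the two partners at ωB97X-D/def2-TZVP//B3LYP-D3(BJ)/def2-SVP in the gas phase. The main figure of this discussion is a barrier of 27.4 kcal/mol in electronic energy above the complex of the two partners at M06-2X/def2-TZVP//B3LYP-D3(BJ)/def2-SVP in the gas phase. The blind forecast of 17.0 kcal/mol for the barrier in electronic energy above the complex of the two partners at M06-2X/def2-TZVP//B3LYP-D3(BJ)/def2-SVP in the gas phase turned out 10.4 kcal/mol too low.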